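`[H]/N=[C:6]1\[N:5]2/[C:1](=C(\C)N)[CH:4]12`

Bonds to sort out in this one: C4-C6 and N5-C1, then C4-C1 and N5-C6, and the reaction as drawn is `[H]/N=[C:6]1\[N:5]2/[C:1](=C(\C)N)[CH:4]12>>CC(N)=[C:1]=[CH:4][N:5]=[C:6]=N`. What is called its class here: steps of two public data sets, computed anew, whose bonds form, break and change in order between the same elements and in the same pattern as this one's.

The reactant is a compact bicyclic molecule: two three-membered rings share one edge, and the ends of that edge are N5 and C4. One ring is N5, C4 and C6; the other is N5, C4 and C1. N5 has three ring neighbours, C4, C6 and C1, and carries no hydrogen. C4 carries the one hydrogen on the ring skeleton. C6 is double-bonded to a nitrogen outside the ring, and that nitrogen carries a hydrogen, so that end is an imine. C1 is double-bonded to a carbon outside the ring, and that outer carbon carries a methyl group and an amino group. Nothing in the molecule has a formal charge as drawn.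

Note for later: the four bonds in play are the four outer edges of the bicyclic skeleton, and they alternate around it. C4-C6 breaks, which opens the ring holding C6. N5-C1 breaks, which opens the ring holding C1. No bond forms between atoms that were apart in the reactant. C4-C1 rises to a double bond, and N5-C6 rises to a double bond. At the saddle point the reacting atoms form a ring of four atoms.

The product is an open chain with no ring left. New in it are an allene, running from the carbon with the methyl and amino groups through C1 to C4, and a carbodiimide, running from N5 through C6 to the end nitrogen with its hydrogen. C4 now bears its hydrogen and a single link to N5.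

Both barriers are electronic energies in the gas phase, counted from the minimum at the reactant end of the path, on geometries from B3LYP-D3(BJ)/def2-SVP. This step's barrier is 28.0 kcal/mol at B3LYP/def2-SVP and 27.7 kcal/mol at B3LYP-D3(BJ)/def2-SVP: it moves by -0.3 kcal/mol. In its class, 85 steps computed alike, the same change comes to -0.5 kcal/mol in the median and to between -0.8 kcal/mol and +0.1 kcal/mol in eight of ten: this step lies inside that span. The class's median move, -0.5 kcal/mol, is small: what counts on a next step of this class computed alike is the allowance: the barrier at B3LYP/def2-SVP with the median added came within 0.6 kcal/mol of the barrier at B3LYP-D3(BJ)/def2-SVP in eight of ten or more of these steps. On this step itself 28.0 kcal/mol with the median added gives 27.5 kcal/mol, 0.2 kcal/mol from the 27.7 kcal/mol at B3LYP-D3(BJ)/def2-SVP: within that allowance; taken as it is, the barrier at B3LYP/def2-SVP misses that at B3LYP-D3(BJ)/def2-SVP by 0.3 kcal/mol; this step is itself among the 85 steps counted.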